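What has to be made and what has to be broken in `F/[CH:9]=[CH:1]/[CH:2]=[CH2:4].CN(C)C(=O)C[CH:7]=[O:3]>>CN(C)C(=O)C[C@@H:7]1[CH2:4][CH:2]=[CH:1][C@H:9](F)[O:3]1`? Two bonds form, C4-C7 and C9-O3. C7-O3, C4-C2 and C1-C9 each drop to a single bond, and C2-C1 rises to a double bond. The reacting atoms form a ring of six atoms at the transition state, and its shape is endo.

As drawn, from left to right, this step is a hetero-Diels-Alder reaction of a diene with a heterodienophile.

That gives one saddle point, and a careful reader stops there to ask what "the barrier" of it means. Which kind of energy is meant? From which zero is it counted? Which level of theory stands behind it? One saddle point can carry several numbers, all correct, and each has to be named with what it counts.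

The terms have to be fixed first: the setting, unless another is named: electronic energy, ωB97M-V/def2-TZVP//B3LYP-D3(BJ)/def2-SVP, the gas phase, with a barrier measured from the separated molecules. For this saddle point the calculation finds a barrier of 19.4 kcal/mol at ωB97M-V/def2-TZVP//B3LYP-D3(BJ)/def2-SVP in the gas phase, in electronic energy, above the separated molecules.

That number is bare electronic energy, and a sceptic asks next what the vibrations of the molecules change. What does zero-point energy do to it? The step carries a barrier of 21.7 kcal/mol at ωB97M-V/def2-TZVP//B3LYP-D3(BJ)/def2-SVP in the gas phase, in electronic energy with zero-point energy, above the separated molecules. The enthalpy of activation is the difference in enthalpy between the saddle point and the separated molecules, with the thermal energy of both included. The step shows a barrier of 20.5 kcal/mol at ωB97M-V/def2-TZVP//B3LYP-D3(BJ)/def2-SVP in the gas phase, in enthalpy, above the separated molecules.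

What does free energy bring, and what does the treatment of the low modes do to it? The harmonic treatment comes to a barrier of 35.3 kcal/mol at ωB97M-V/def2-TZVP//B3LYP-D3(BJ)/def2-SVP in the gas phase, in free energy (harmonic, 1 atm), above the separated molecules. Low modes after Grimme bring a barrier of 36.1 kcal/mol at ωB97M-V/def2-TZVP//B3LYP-D3(BJ)/def2-SVP in the gas phase, in free energy (low modes after Grimme, 1 atm), above the separated molecules. What does the standard state do? Harmonic modes give a barrier of 33.4 kcal/mol at ωB97M-V/def2-TZVP//B3LYP-D3(BJ)/def2-SVP in the gas phase, in free energy (harmonic, 1 M), above the separated molecules. With the low modes after Grimme, the figure is a barrier of 34.2 kcal/mol at ωB97M-V/def2-TZVP//B3LYP-D3(BJ)/def2-SVP in the gas phase, in free energy (low modes after Grimme, 1 M), above the separated molecules.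

The kind of energy is one choice and the level is another. What do other levels say on unchanged geometries? One set of structures, the saddle point and the minima on both sides as optimised at B3LYP-D3(BJ)/def2-SVP, gives a barrier in electronic energy above the separated molecules in the gas phase of 12.6 kcal/mol at B3LYP-D3(BJ)/def2-SVP, 18.3 kcal/mol at B3LYP-D3(BJ)/def2-TZVP, 19.4 kcal/mol at M06-2X/def2-TZVP and 19.4 kcal/mol at ωB97M-V/def2-TZVP. How far does each move from the level on which the geometries were optimised? With B3LYP-D3(BJ)/def2-SVP as the reference, B3LYP-D3(BJ)/def2-TZVP//B3LYP-D3(BJ)/def2-SVP gives a barrier, counted from the separated molecules, that is 5.7 kcal/mol higher, in electronic energy in the gas phase. Next, with B3LYP-D3(BJ)/def2-SVP as the reference, M06-2X/def2-TZVP//B3LYP-D3(BJ)/def2-SVP gives a barrier, counted from the separated molecules, that is 6.8 kcal/mol higher, in electronic energy in the gas phase.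

Where does the step lead? The step has a reaction energy of -27.5 kcal/mol at B3LYP-D3(BJ)/def2-SVP in the gas phase, in electronic energy, between the minima at the two ends of the path. The path shows a reaction energy of -29.6 kcal/mol at ωB97M-V/def2-TZVP//B3LYP-D3(BJ)/def2-SVP in the gas phase, in electronic energy, between the minima at the two ends of the path.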